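The ring of reacting atoms at the saddle point of `O=[N+]([O-])c1cccc([N:8]=[N+:2]=[N-:1])c1.N#C[C:6](C#N)=[CH2:9]>>N#C[C:6]1(C#N)[N:8](c2cccc([N+](=O)[O-])c2)[N:2]=[N:1][CH2:9]1` has five members: N8, N2 and N1 on one side, C6 and C9 on the other. As drawn, from left to right, this step is a 1,3-dipolar cycloaddition of an azide to an alkene. In the azide, N8 is the nitrogen bonded to the benzene ring, which carries a nitro group in the meta position, and N1 is the terminal nitrogen. In the alkene, C6 carries two cyano groups and C9 is a methylene end. Reading across the arrow, two bonds form, N8-C6 and N1-C9. Along the way C6-C9 drops to a single bond, and N8-N2 drops to a single bond as well. The product is a five-membered ring in which C6 holds both cyano groups and is bonded to N8, N8 retains the benzene ring, and C9 is a ring methylene bonded to N1.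

How high is the saddle point above the separated molecules, how much energy does the step release, and how far do those numbers differ from one level of theory to another? The saddle point and the minima on both sides were optimised at B3LYP-D3(BJ)/def2-SVP, and every other level discussed here is a single point on those geometries. Unless something else is named, barriers are counted from the separated molecules and given in electronic energy, in the gas phase, at B3LYP-D3(BJ)/def2-SVP. For the geometry's own level, the calculation gives an 11.8 kcal/mol barrier above the separated molecules, in electronic energy at B3LYP-D3(BJ)/def2-SVP in the gas phase. It assigns the step a -15.7 kcal/mol reaction energy between the separate, relaxed molecules of the two sides, in electronic energy at B3LYP-D3(BJ)/def2-SVP in the gas phase.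

The first single-point level has a functional and a basis set of its own. On those geometries, the step shows a 16.1 kcal/mol barrier above the separated molecules, in electronic energy at M06-2X/6-31G(d)//B3LYP-D3(BJ)/def2-SVP in the gas phase. For the reaction, the same single points return a -21.9 kcal/mol reaction energy between the separate, relaxed molecules of the two sides, in electronic energy at M06-2X/6-31G(d)//B3LYP-D3(BJ)/def2-SVP in the gas phase. Set against B3LYP-D3(BJ)/def2-SVP, M06-2X/6-31G(d)//B3LYP-D3(BJ)/def2-SVP raises the barrier, counted from the separated molecules, by 4.3 kcal/mol; both barriers are in electronic energy in the gas phase.

The remaining two levels share one functional and carry different basis sets. Take first the one whose basis set is that of the geometry's level. On the same geometries, the step has a 16.4 kcal/mol barrier above the separated molecules, in electronic energy at ωB97X-D/def2-SVP//B3LYP-D3(BJ)/def2-SVP in the gas phase. The step then carries a -22.0 kcal/mol reaction energy between the separate, relaxed molecules of the two sides, in electronic energy at ωB97X-D/def2-SVP//B3LYP-D3(BJ)/def2-SVP in the gas phase. Set against B3LYP-D3(BJ)/def2-SVP, ωB97X-D/def2-SVP//B3LYP-D3(BJ)/def2-SVP raises the barrier, counted from the separated molecules, by 4.6 kcal/mol; both barriers are in electronic energy in the gas phase.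

Last comes the other basis set. On those geometries again, the step has a 17.4 kcal/mol barrier above the separated molecules, in electronic energy at ωB97X-D/6-311+G(d,p)//B3LYP-D3(BJ)/def2-SVP in the gas phase. The reaction stands at a -18.8 kcal/mol reaction energy between the separate, relaxed molecules of the two sides, in electronic energy at ωB97X-D/6-311+G(d,p)//B3LYP-D3(BJ)/def2-SVP in the gas phase. Set against B3LYP-D3(BJ)/def2-SVP, ωB97X-D/6-311+G(d,p)//B3LYP-D3(BJ)/def2-SVP raises the barrier, counted from the separated molecules, by 5.6 kcal/mol; both barriers are in electronic energy in the gas phase.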